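Let us start with what the drawing shows. The reactant `[H]/[N:9]=[C:3](O)\[CH:8]=[N:5]/C` is an open chain of four reacting atoms: N9, C3, C8, N5. N9 carries a hydrogen and is drawn with a double bond to C3. C3 also carries a hydroxyl group. C8 carries a hydrogen and is drawn with a double bond to N5, and N5 carries a methyl group. So we have two carbon-nitrogen double bonds joined through the single bond C3-C8, with a nitrogen at each end of the chain.

Now the product, `C[n:5]1[nH:9][c:3](O)[cH:8]1`. The two terminal nitrogens are joined: N5-N9 forms, and that is the only new bond. The chain has become a four-membered ring holding two adjacent nitrogens, with the methyl group, the hydroxyl group and both hydrogens still on the atoms that bore them at the start. The whole step is `[H]/[N:9]=[C:3](O)\[CH:8]=[N:5]/C>>C[n:5]1[nH:9][c:3](O)[cH:8]1`. At the saddle point the reacting atoms form a ring of four atoms.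

What do we want to know? How high is the barrier for closing this ring, and how much does that number depend on the level at which we evaluate it? Here is how the work is set up. The saddle point and the minima on both sides are optimised once, and every other level is a single point on those same structures. As a convention for everything that comes next, the level is B3LYP-D3(BJ)/def2-SVP in the gas phase and the energies are given in electronic energy, unless something else is named; a barrier is counted from the minimum at the reactant end of the path.

We take the shifts before the barriers themselves, beginning with the level that keeps the basis set of the geometries. The calculation finds that, in electronic energy in the gas phase, the change from B3LYP-D3(BJ)/def2-SVP to B3LYP/def2-SVP//B3LYP-D3(BJ)/def2-SVP moves the barrier, counted from the minimum at the reactant end of the path, by 0.1 kcal/mol, which counts as about the same. Then we turn to the second single-point level, and there, in electronic energy in the gas phase, the change from B3LYP-D3(BJ)/def2-SVP to ωB97M-V/def2-TZVP//B3LYP-D3(BJ)/def2-SVP raises the barrier, counted from the minimum at the reactant end of the path, by 2.0 kcal/mol.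

With the shifts on the board we can write the barriers beside them, in the same order of levels. For this ring closure, the barrier in electronic energy above the minimum at the reactant end of the path in the gas phase, always with the saddle point and the minima on both sides as optimised at B3LYP-D3(BJ)/def2-SVP, comes to 75.9 kcal/mol at B3LYP-D3(BJ)/def2-SVP, 76.0 kcal/mol at B3LYP/def2-SVP and 78.0 kcal/mol at ωB97M-V/def2-TZVP.

What remains is the other end of the path: where does the ring lie relative to the open chain? At the level of the geometries we obtain a reaction energy in electronic energy between the minima at the two ends of the path at B3LYP-D3(BJ)/def2-SVP in the gas phase that comes to 41.7 kcal/mol. The first single point yields a reaction energy in electronic energy between the minima at the two ends of the path at B3LYP/def2-SVP//B3LYP-D3(BJ)/def2-SVP in the gas phase that comes to 41.0 kcal/mol. The last entry on the board is a reaction energy in electronic energy between the minima at the two ends of the path at ωB97M-V/def2-TZVP//B3LYP-D3(BJ)/def2-SVP in the gas phase that comes to 40.5 kcal/mol.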